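Which bonds change in the step `COC(OC)/[C:9](C)=[S+:2]/[O-:6].C[C:3]#[C:4]Br>>COC(OC)[C@:9]1(C)[S:2][O:6][C:3](C)=[C:4]1Br`, and what does its transition state look like?

C9-C4 and O6-C3 have to form, two new bonds. No bond breaks as drawn: C9-S2 drops to a single bond, and the triple bond C4-C3 becomes a double bond. The step drawn here, read from left to right, is a 1,3-dipolar cycloaddition of a sulfine (a thiocarbonyl oxide) to an alkyne. This sulfine has two forms, and this step starts from the one with the larger group on carbon across from the oxygen; its barrier and reaction energy count from that form alone. Partner A is `COC(OC)/[C:9](C)=[S+:2]/[O-:6]`, which bears S2, O6 and C9, and partner B is `C[C:3]#[C:4]Br`, which bears C3 and C4.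

C9 carries a methyl group and a carbon with two methoxy groups. C3 carries a methyl group and C4 a bromine atom. The product has a ring of five atoms. In that ring S2 stays bonded to O6 and to C9, O6 is joined to C3, C9 is joined to C4, and a double bond links C3 and C4.

Four questions are open. How far have the new bonds come at the transition state? Where does that point lie on the path? Does either partner hand charge to the other? What does it cost to bend each partner into shape, and how high is the climb?

The optimised transition state has 2.28 Å for C9-C4 and 2.19 Å for O6-C3 at the transition state. The finished ring has a C9-C4 distance of 1.52 Å at the product end of the path and an O6-C3 distance of 1.36 Å. The bond orders are of Wiberg's kind, in the IAO basis and the charges are IAO charges, at B3LYP-D3(BJ)/def2-SVP. The bond order of C9-C4 at the transition state, 0.31, and that of O6-C3, 0.27, are about the same. The bonds of the starting molecules stand at a bond order of 1.32 for C9-S2 at the transition state, a bond order of 2.41 for C4-C3 and a bond order of 1.16 for S2-O6. The two forming bonds have made 28% of their change in bond order on average, and this is an early transition state. Along the whole route, the path has a single stage.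

Now the charge. The calculation places a net charge of 0.00 e on partner A at the transition state and a net charge of 0.00 e on partner B at the transition state. Atom O6 carries -0.80 e on O6 at the reactant end of the path and then -0.71 e on O6 at the transition state.

Now the energy. The setting, unless another is named: electronic energy, ωB97M-V/def2-TZVP//B3LYP-D3(BJ)/def2-SVP, the gas phase, with a barrier measured from the separated molecules. For the bending of the two partners, the electronic distortion energy of partner A at B3LYP-D3(BJ)/def2-SVP in the gas phase, 13.7 kcal/mol, and that of partner B, 14.0 kcal/mol, are about the same. The contact between the bent partners enters as the third term: the 13.7 kcal/mol of electronic energy to distort partner A, the 14.0 kcal/mol of electronic energy to distort partner B and the electronic interaction energy of -15.4 kcal/mol between them add up to the barrier of 12.3 kcal/mol in electronic energy above the separated molecules at B3LYP-D3(BJ)/def2-SVP in the gas phase. The climb comes out as a 22.7 kcal/mol barrier at ωB97M-V/def2-TZVP//B3LYP-D3(BJ)/def2-SVP in the gas phase, in electronic energy, above the separated molecules. The step ends with a reaction energy of -56.6 kcal/mol at ωB97M-V/def2-TZVP//B3LYP-D3(BJ)/def2-SVP in the gas phase, in electronic energy, between the separate, relaxed molecules of the two sides.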